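`Br[C:5]([CH:1]=[CH2:8])=[CH2:9].FC[CH:3]=[O:7]`

Both reactions bring the same aldehyde, `[O:7]=[CH:3]CF`, to a diene whose chain runs through C9, C5, C1 and C8, and both follow one drawn plan. The aldehyde carbon C3 bonds to C9 and the aldehyde oxygen O7 bonds to C8, so a six-membered ring closes. The bromo member is drawn as `Br[C:5]([CH:1]=[CH2:8])=[CH2:9].FC[CH:3]=[O:7]>>FC[C@@H:3]1[CH2:9][C:5](Br)=[CH:1][CH2:8][O:7]1`, and the acetyl member as `CC(=O)[C:5]([CH:1]=[CH2:8])=[CH2:9].FC[CH:3]=[O:7]>>CC(=O)[C:5]1=[CH:1][CH2:8][O:7][C@H:3](CF)[CH2:9]1`. In both, C9-C3 and C8-O7 form in the same step. C5-C1 rises to a double bond, and C9-C5, C1-C8 and C3-O7 each drop to a single bond.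

One thing differs: the group on C5, bromo in the first reaction and acetyl in the second. C5 is an end of neither new bond. It is the direct neighbour of C9, which gains one, and it reaches C8 through C1. What does this exchange do to the barrier? Does its effect reach the two new bonds alike, or does C9-C3, beside the group, respond differently from C8-O7 at the far end of the chain? And does the step end at the same energy?

Energies are given in electronic energy at ωB97M-V/def2-TZVP//B3LYP-D3(BJ)/def2-SVP in the gas phase and a barrier is counted from the separated molecules, unless something else is named. In the calculation, going from the bromo member to the acetyl member lowers the barrier in electronic energy above the separated molecules at ωB97M-V/def2-TZVP//B3LYP-D3(BJ)/def2-SVP in the gas phase by 2.4 kcal/mol, from 21.3 kcal/mol to 18.9 kcal/mol.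

Each transition state holds the reacting atoms in a ring of six atoms, endo in both members. The bond orders are of Wiberg's kind, in the IAO basis and the charges are IAO charges, at B3LYP-D3(BJ)/def2-SVP. The inquiry opens at C9, the neighbour of the group: how far has C9-C3 come at each transition state? How far has C8-O7 come at the other end of the chain, and what charge do the four atoms of the new bonds carry? The two members are about the same in the share of its change in bond order that C9-C3 has made, the share of its change in bond order that C8-O7 has made, the charge on C9, the charge on C8, the charge on C3 and the charge on O7, all at the transition state. As for the place of the transition state between reactants and product, the transition state is central in both members.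

In each drawn product the group stays on C5, now a ring atom, with C5-C1 as the double bond of the ring. For the end of the step, the reaction energy in electronic energy between the separate, relaxed molecules of the two sides at ωB97M-V/def2-TZVP//B3LYP-D3(BJ)/def2-SVP in the gas phase for the bromo member, -31.0 kcal/mol, is higher than that for the acetyl member, -34.8 kcal/mol. The barriers can be read once more at the geometry's own level, where the barrier in electronic energy above the separated molecules at B3LYP-D3(BJ)/def2-SVP in the gas phase for the bromo member, 15.1 kcal/mol, is higher than that for the acetyl member, 11.5 kcal/mol.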